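`CO[C:8]1=[C:9](OC)[CH2:4][S:5](=O)(=O)[CH2:1]1`

Let us start at the board with the ring as drawn. It is a five-membered ring of C8, C9, C4, S5 and C1. C8 and C9 are joined by the double bond, and each of them carries a methoxy group. C1 and C4 are methylene carbons, and each is bonded to S5. S5 carries two oxygens. Here is the whole change:

`CO[C:8]1=[C:9](OC)[CH2:4][S:5](=O)(=O)[CH2:1]1>>CO[C:8]([C:9](OC)=[CH2:4])=[CH2:1].O=[S:5]=O`

The step drawn here, read from left to right, is a cheletropic loss of sulfur dioxide from a 3-sulfolene to a diene.

Reading across the arrow, we see that C4-S5 and C1-S5 break, and the sulfur leaves with its two oxygens as sulfur dioxide. On the other side, C4-C9 rises to a double bond and C8-C1 rises to a double bond, while C9-C8 drops to a single bond. The methoxy groups stay where they are, on C8 and C9.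

The saddle point and the minima on both sides were optimised at B3LYP-D3(BJ)/def2-SVP, in gas phase. Every other level we write on the board is a single point on those geometries. So we have some questions to put. How high is the saddle point above the reactant at each level? How far apart are the levels on that number? And where do the two sides of the reaction stand at each of them?

Unless something else is named, an energy here is an electronic energy at B3LYP-D3(BJ)/def2-SVP in the gas phase, and a barrier is counted from the reactant at its lowest located minimum.

We begin where the geometries were made, and there the calculation finds a barrier of 19.6 kcal/mol in electronic energy above the reactant at its lowest located minimum at B3LYP-D3(BJ)/def2-SVP in the gas phase. Now we swap the basis set on the same structures and write down a barrier of 21.6 kcal/mol in electronic energy above the reactant at its lowest located minimum at B3LYP-D3(BJ)/6-31G(d)//B3LYP-D3(BJ)/def2-SVP in the gas phase. The third entry in our column is a barrier of 23.9 kcal/mol in electronic energy above the reactant at its lowest located minimum at B3LYP-D3(BJ)/def2-TZVP//B3LYP-D3(BJ)/def2-SVP in the gas phase.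

Now the balance between the ring and its two fragments. Our first line for it carries a -1.0 kcal/mol reaction energy in electronic energy between the separate, relaxed molecules of the two sides at B3LYP-D3(BJ)/def2-SVP in the gas phase. The second line carries a 4.2 kcal/mol reaction energy in electronic energy between the separate, relaxed molecules of the two sides at B3LYP-D3(BJ)/6-31G(d)//B3LYP-D3(BJ)/def2-SVP in the gas phase. On the third line we have a 5.2 kcal/mol reaction energy in electronic energy between the separate, relaxed molecules of the two sides at B3LYP-D3(BJ)/def2-TZVP//B3LYP-D3(BJ)/def2-SVP in the gas phase.

How large is the step in the barrier when we set each single point against the geometry's own level? We take the basis sets in the same sequence. In electronic energy in the gas phase, the change from B3LYP-D3(BJ)/def2-SVP to B3LYP-D3(BJ)/6-31G(d)//B3LYP-D3(BJ)/def2-SVP raises the barrier, counted from the reactant at its lowest located minimum, by 2.1 kcal/mol. The remaining entry on the board gets the same treatment. In electronic energy in the gas phase, the change from B3LYP-D3(BJ)/def2-SVP to B3LYP-D3(BJ)/def2-TZVP//B3LYP-D3(BJ)/def2-SVP raises the barrier, counted from the reactant at its lowest located minimum, by 4.3 kcal/mol. Outside that comparison, ωB97M-V/def2-TZVP, which benchmarks usually find more accurate, gives this step a barrier of 32.2 kcal/mol and a reaction energy of +8.8 kcal/mol on the same geometries.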